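Picture what the forecaster had on the desk: the two drawn structures, the bonds that change, and the question. It had no geometry, no energy, no charge. You are in the same position for the next few minutes, so look at the drawings with me.

The reactant is `C/[C:3](N)=[C:4](/N)[C:7](=O)[CH3:6]` and the product is `C[C:3](N)([C:4](N)=[C:7]=O)[CH3:6]`. What has to happen? A methyl group, whose carbon is C6, sits on the carbonyl carbon C7 at the start. At the end it sits on C3, the alkene carbon that already carries a methyl group and an amino group. Between C7 and C3 stands C4, which bears the other amino group. So C6-C7 breaks and C6-C3 forms. In the drawings C4-C3 drops to a single bond and C4-C7 rises to a double bond. How many atoms take part? Four: C6, C7, C4 and C3, and they close a ring of four atoms at the transition state.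

Now the reasoning from the drawings alone. The forecaster reasoned that a saturated methyl group migrating across three carbons would go against orbital symmetry. It thought that the methyl carbon, lacking a lone pair or a pi system, could do nothing to stabilise the bridging arrangement. The forecaster pictured the two amino groups as helping somewhat, and it expected that help to leave the climb steep all the same. The forecaster judged that the product would lie above the reactant in energy, since a conjugated system would be given up for a cumulated one. From this it expected a steep barrier and a late transition state. The new bond to C3 should then already be rather short, while the old bond to C7 should be stretched somewhat further, so that the methyl group would sit closer to its destination than to its origin.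

Where does the methyl carbon stand at the saddle point? Start with the bond that is being made. The optimised structure has C6-C3 measuring 2.21 Å at the transition state, to be set beside C6-C3 measuring 1.54 Å at the product end of the path. On this distance, the blind forecast of 2.00 Å for C6-C3 at the transition state came out 0.21 Å too short. And the bond that is being given up? In the calculation you find C6-C7 measuring 2.06 Å, against C6-C7 measuring 1.52 Å at the reactant end of the path. The blind forecast of 2.12 Å for C6-C7 at the transition state came out 0.06 Å too long, which counts as a hit.

Lengths are one way of asking how far a bond has come; bond orders are another. A word on definitions: charges are IAO charges and bond orders are Wiberg bond orders in the IAO basis, at B3LYP-D3(BJ)/def2-SVP. For the migrating carbon the computed values are a bond order of 0.36 for C6-C3 at the transition state and a bond order of 0.41 for C6-C7. What about the frame underneath? There the calculation gives a bond order of 1.48 for C4-C7 and a bond order of 1.03 for C4-C3. Expressed as progress, C6-C3 stands at 36% of its change in bond order, and C6-C7 stands at 59% of its change in bond order. For the pair, the two forming and breaking bonds have made 48% of their change in bond order on average. Where along the path does that place the saddle point? The blind forecast that the transition state would be late does not hold: the transition state is central.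

Does the methyl carbon change its charge on the way? The analysis assigns -0.43 e on C6 at the reactant end of the path and -0.55 e on C6 at the transition state. For the receiving carbon it assigns 0.13 e on C3 at the reactant end of the path and 0.25 e on C3 at the transition state.

That leaves the energies, and you need the convention for them: what follows is electronic energy at ωB97M-V/def2-TZVP on geometries from B3LYP-D3(BJ)/def2-SVP in the gas phase wherever nothing else is named, with each barrier counted from the minimum at the reactant end of the path. How do the two ends of the path compare? The product side comes with a reaction energy of 21.7 kcal/mol in electronic energy between the minima at the two ends of the path at ωB97M-V/def2-TZVP//B3LYP-D3(BJ)/def2-SVP in the gas phase. How high is the pass between them? The methyl shift has a barrier in electronic energy above the minimum at the reactant end of the path at ωB97M-V/def2-TZVP//B3LYP-D3(BJ)/def2-SVP in the gas phase that comes to 75.2 kcal/mol. As for the height, the blind forecast of 62.0 kcal/mol for the barrier in electronic energy above the minimum at the reactant end of the path at ωB97M-V/def2-TZVP//B3LYP-D3(BJ)/def2-SVP in the gas phase came out 13.2 kcal/mol too low.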